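I read the drawing before anything else. In `C[N:1](CN)[O:9][CH3:4]` the nitrogen N1 carries three things: a methyl group, an aminomethyl group and the oxygen O9. O9 in turn carries the methyl carbon C4. N1 has a lone pair and no formal charge. In the product `C[N+:1](CN)([O-:9])[CH3:4]` the methyl carbon C4 sits on N1, which is now a formal cation with four substituents, and O9 is a formal anion bonded to N1 alone.

So the bookkeeping is short. C4-N1 forms. C4-O9 breaks. The bond between N1 and O9 is drawn single on both sides, and I leave it alone. N1, O9 and C4 are the reacting atoms, so the transition state holds a ring of three atoms.

What do I want to know? How long are the two bonds to C4 at the saddle point? How far has each come? Which side does the saddle point look like? How high is the climb?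

The saddle point and the energies are the RGD1 data set's: electronic energies at B3LYP-D3/TZVP in the gas phase, each side as the set optimised it. The set assigned the saddle point to this reaction with a trained classifier and reports no path followed from it at a DFT level. Bond orders (Wiberg, IAO basis) and IAO charges are ours, at B3LYP-D3(BJ)/def2-SVP on the set's geometries.

I take geometry as my opening question. The optimised saddle point shows lengths of 1.80 Å for C4-N1 and 1.89 Å for C4-O9 at the transition state. Next, the bond orders, where I find C4-N1 with a bond order of 0.51 and C4-O9 with a bond order of 0.42. On how far each has come: C4-N1 has made 54% of its change in bond order, and C4-O9 has made 61% of its change in bond order. As a single figure, on average the two forming and breaking bonds stand at 57% of their change in bond order. On the question of likeness, this is a central transition state.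

Now the energies. The calculation finds a barrier above the reactant that comes to 69.6 kcal/mol. Setting the two sides against each other leaves a 6.0 kcal/mol reaction energy. For the way back I note a reverse barrier above the product that comes to 63.6 kcal/mol.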